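`CC(C)(c1cccc(Cl)c1)[C:5]#[CH:1].C[S:7][OH:3]>>CC(C)(c1cccc(Cl)c1)[C:5](=[CH2:1])[S@@:7](C)=[O:3]`

`CCC(C)(C)[C:5]#[CH:1].C[S:7][OH:3]>>CCC(C)(C)[C:5](=[CH2:1])[S@:7](C)=[O:3]`

The two reactions shown share their class: either one, taken from left to right as drawn, is a syn addition of a sulfenic acid to an alkyne over five centres, giving the vinyl sulfoxide.

One group separates these two alkynes: where the 3-chlorophenyl member has a 3-chlorophenyl ring, the ethyl member has an ethyl group. The left-hand side of each reaction holds two molecules. One is a terminal alkyne, with C1 carrying one hydrogen at the open end, C5 at the inner end, and C1-C5 drawn as a triple bond. C5 is attached to a quaternary carbon with two methyl groups, and the changed group is the fourth substituent on that carbon. The other molecule, identical in both reactions, is a small sulfenic acid: a methyl group on S7, S7 bonded to O3, and O3 bonded to H3. The right-hand side of each reaction is one molecule, a vinyl sulfoxide. The bookkeeping is the same for both reactions. C1-H3 and C5-S7 are new bonds, and O3-H3 is lost. C1-C5 is drawn as a double bond on the right, S7-O3 goes from a single to a double bond, C1 is a methylene end with two hydrogens, and S7 carries O3, its methyl group and C5. The changed group stands on no atom whose bonds change, and the carbon that carries it is next to C5. On both sides, the group's attachment atom is two bonds from C5. On the right, that atom is three bonds from S7 and three from C1.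

Right-hand side less left-hand side, taken between the separate, relaxed molecules of the two sides: that is either member's reaction energy; reactants and products keep their gas-phase structures, and the solvent model is applied to these in a single-point calculation; the four reaction energies are electronic energies, computed at B3LYP-D3(BJ)/def2-SVP; lower means more negative or less positive, and a lower member is named only where the two differ by more than 1.0 kcal/mol. The 3-chlorophenyl member has a reaction energy of -27.6 kcal/mol in the gas phase, the ethyl member one of -24.9 kcal/mol, so that the 3-chlorophenyl member lies 2.7 kcal/mol lower. In a conductor-like polarizable continuum model of acetonitrile, -26.9 kcal/mol is computed as the reaction energy of the 3-chlorophenyl member, -24.5 kcal/mol as that of the ethyl member, so that the 3-chlorophenyl member lies 2.4 kcal/mol lower. The ethyl member's reaction energy less the 3-chlorophenyl member's equals the energy of an exchange on paper, in which the ethyl member's reaction runs forwards and the 3-chlorophenyl member's backwards. From the gas phase to the conductor-like model of acetonitrile, +0.7 kcal/mol is the shift of the 3-chlorophenyl member's reaction energy and +0.4 kcal/mol that of the ethyl member's; with its sign, the difference is +2.7 kcal/mol before and +2.4 kcal/mol after the change, 0.3 kcal/mol apart. For this class the count runs over 217 pairs, which draw on 172 reactions: a pair's difference changes by a median of 0.5 kcal/mol, against 0.7 kcal/mol for a reaction energy alone, both as sizes; in eight pairs out of ten the change is 0.9 kcal/mol or less; of 144 pairs with a lower member in the gas phase, that member is still the lower in the conductor-like model of acetonitrile in 133, the other one in none, and the call is too close in 11; this pair is part of that count. On a further pair from this class, the difference in the gas phase is kept as the estimate in the conductor-like model of acetonitrile, with 0.9 kcal/mol either way covering eight cases out of ten; of the 144 ranked pairs the ranking survives in 133; for a single reaction energy the median shift is 0.7 kcal/mol, above the difference's 0.5 kcal/mol yet under two times that; the counts compare one setting with the other and give no verdict on the continuum model. For this pair the rule is off by 0.3 kcal/mol, a miss within the 0.9 kcal/mol that covers eight pairs in ten; the 3-chlorophenyl member stays the lower member, in the gas phase and in the conductor-like model of acetonitrile.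

How often such an estimate holds was counted on some computed cases of the class; for further cases it may hold less often.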